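Bonds to track, on the labelled drawing `C[O:4][C@@:5]1(CC2CCCC2)[N:6]=[N:3]1>>C[O:4][C:5]CC1CCCC1.[N:6]#[N:3]`: C5-N6 and C5-N3 break, and N6-N3 goes from a double bond to a triple bond. The step drawn here, read from left to right, is a loss of dinitrogen from a diazirine to a carbene. The step makes no bond between atoms that start apart.

Start with the reactant, `C[O:4][C@@:5]1(CC2CCCC2)[N:6]=[N:3]1`. Its diazirine ring has three atoms: C5, N6 and N3. The two nitrogens are joined to each other by a double bond, and each is joined to C5 by a single bond. N6 and N3 bear no substituent and no hydrogen. C5 is the one carbon of that ring, and its four bonds go to N6, N3, O4 and a methylene carbon. O4 is the oxygen of a methoxy group, so C5 carries that oxygen directly. The methylene carbon links C5 to a cyclopentyl ring of five carbons, and that ring bears no further substituent. O4-C5 is drawn as a single bond on both sides of the arrow. No hydrogen changes place in the drawing, and the methyl group, the methylene carbon and the cyclopentyl ring all keep their drawn connections.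

One molecule gives two. With C5-N6 and C5-N3 gone, the ring is open and N6 and N3 leave as `N#N`, triply bonded to each other. What stays behind is the carbene `C[O:4][C:5]CC1CCCC1`, in which C5 has just two neighbours, O4 and the methylene carbon.

On geometries from B3LYP-D3(BJ)/def2-SVP throughout: electronic energies in the gas phase, with barriers from the reactant at its lowest located minimum. The barrier of this step: 28.1 kcal/mol at B3LYP-D3(BJ)/def2-SVP; 24.0 kcal/mol at B3LYP-D3(BJ)/def2-TZVP; the move, -4.1 kcal/mol. Its class, 56 steps computed alike, has a median of -4.4 kcal/mol for that change, with eight of ten from -5.3 kcal/mol to -3.3 kcal/mol: this step lies inside that span. In eight of ten or more of these steps the class's median, added to the barrier at B3LYP-D3(BJ)/def2-SVP, gave the barrier at B3LYP-D3(BJ)/def2-TZVP to within 1.1 kcal/mol: on a next step of the class computed alike allow for that much. For this step the sum is 23.7 kcal/mol and the barrier at B3LYP-D3(BJ)/def2-TZVP 24.0 kcal/mol: 0.3 kcal/mol apart, within the allowance; taken as it is, the barrier at B3LYP-D3(BJ)/def2-SVP misses that at B3LYP-D3(BJ)/def2-TZVP by 4.1 kcal/mol; this step is itself among the 56 steps counted.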